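`CO[C-:6]([CH:3]=[CH2:1])[N+:2]#[C:9]C>>CO[C:6]1=[CH:3][CH2:1][C:9](C)=[N:2]1`

`C[C:9]#[N+:2][C-:6](C1CCCC1)[CH:3]=[CH2:1]>>C[C:9]1=[N:2][C:6](C2CCCC2)=[CH:3][CH2:1]1`

The two reactions drawn here belong to one class: read from left to right, each is a 1,5-electrocyclisation of a C-vinyl nitrile ylide.

Both reactions start from the same open chain. A vinyl group, made of C3 and the methylene end C1, hangs on C6; C6 is bonded to N2; and N2 is triple-bonded to C9, which carries a methyl group. As drawn, C6 has a negative charge and N2 a positive one. In the methoxy member and the cyclopentyl member alike, the new bond C9-C1 forms and closes the ring. No bond breaks as drawn. In the same step, C6-C3 rises to a double bond and C3-C1 drops to a single bond, while the triple bond at the nitrogen is drawn as a double bond in the product.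

The one group that is changed sits on C6. The methoxy member has a methoxy group there, attached through its oxygen, and the cyclopentyl member has a cyclopentyl ring, attached through one of its carbons. C6 is no end of the new bond: it stands two bonds from C1 through C3, and two bonds from C9 through N2. The products are neutral five-membered rings with one nitrogen atom, and each keeps its own group.

A barrier means, for both members, the height above the reactant at its lowest located minimum; the energies in both media rest on the geometries optimised in the gas phase; all barriers here are electronic energies from one level, B3LYP-D3(BJ)/def2-SVP; a gap is called only where it is larger than 1.0 kcal/mol.

For the methoxy member the barrier in the gas phase is 10.1 kcal/mol, for the cyclopentyl member it is 11.5 kcal/mol: the two lie 1.4 kcal/mol apart, and the methoxy member has the lower barrier.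

In a conductor-like polarizable continuum model of toluene the barrier is 10.0 kcal/mol for the methoxy member and 11.3 kcal/mol for the cyclopentyl member: the two lie 1.3 kcal/mol apart, and the methoxy member has the lower barrier.

Going from the gas phase to the conductor-like model of toluene, the barrier of the methoxy member moves by -0.1 kcal/mol, that of the cyclopentyl member by -0.2 kcal/mol: the gap (the cyclopentyl member's barrier less the methoxy member's) goes from +1.4 kcal/mol to +1.3 kcal/mol and so moves by 0.1 kcal/mol.

Over 117 counted pairs, made of 104 reactions of this class, a barrier's move has a median size of 0.2 kcal/mol, a gap's move one of 0.1 kcal/mol, and eight of ten gaps move by no more than 0.3 kcal/mol; among the 58 pairs with a called gap in the gas phase the order is the same in the conductor-like model of toluene for 54, the other way round for none and too close to call for 4; the count takes in this pair too.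

With a further pair of the class in view, what the gap is in the gas phase serves as the estimate in the conductor-like model of toluene, and eight of ten stay within 0.3 kcal/mol of that; a single barrier is another matter: its median move, 0.2 kcal/mol, is at least twice the gap's, 0.1 kcal/mol; the 0.3 kcal/mol comes from the spread of the gaps' moves and says nothing of the error of the continuum model.

This pair's own move of the gap, 0.1 kcal/mol, lies within the 0.3 kcal/mol that covers eight cases of ten; the order of the two holds, with the methoxy member the lower in the gas phase as in the conductor-like model of toluene.

How often such an estimate holds was counted on some computed cases of the class; for further cases it may hold less often.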